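`CS/[CH:3]=[CH:2]/[CH:7]=[CH2:4].NC(=O)[CH:6]=[CH2:1]`

Let us start with the ring of atoms in which the bonds change. At the saddle point the reacting atoms form a ring of six: C1, C3, C2, C7, C4, C6, and back to C1. We draw the whole step as `CS/[CH:3]=[CH:2]/[CH:7]=[CH2:4].NC(=O)[CH:6]=[CH2:1]>>CS[C@@H:3]1[CH:2]=[CH:7][CH2:4][C@@H:6](C(N)=O)[CH2:1]1`. The diene is `CS/[CH:3]=[CH:2]/[CH:7]=[CH2:4]`, in its s-cis shape, with the methylthio group on C3. The partner alkene is `NC(=O)[CH:6]=[CH2:1]`, with the amide group on C6. The approach is exo.

Now we read the bonds off the drawing. C4-C6 forms, and C3-C1 forms. C7-C2 rises to a double bond. C4-C7 drops to a single bond, C2-C3 drops to a single bond, and C6-C1 drops to a single bond. The outcome is `CS[C@@H]1C=CC[C@@H](C(N)=O)C1`, a cyclohexene that carries the methylthio group on one ring carbon and the amide group on another.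

The structures tell us which bonds change. They are silent on the height of the climb. How high is the barrier, and what does the step give back? And how does the answer read when we keep our structures and only change the level at which the energy is evaluated?

Before any energy goes on the board we fix the convention: what follows is electronic energy at B3LYP-D3(BJ)/def2-SVP in the gas phase wherever nothing else is named, with each barrier counted from the separated molecules. The saddle point and the minima on both sides are optimised there, and every other level is a single point on those structures.

At the geometry's own level we obtain a barrier of 10.6 kcal/mol in electronic energy above the separated molecules at B3LYP-D3(BJ)/def2-SVP in the gas phase. For the whole step the calculation finds a -44.8 kcal/mol reaction energy in electronic energy between the separate, relaxed molecules of the two sides at B3LYP-D3(BJ)/def2-SVP in the gas phase.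

We go on by keeping the name of the functional and exchanging the basis set. That brings us a barrier of 10.2 kcal/mol in electronic energy above the separated molecules at B3LYP-D3(BJ)/6-31G(d)//B3LYP-D3(BJ)/def2-SVP in the gas phase. As for the shift, going from B3LYP-D3(BJ)/def2-SVP to B3LYP-D3(BJ)/6-31G(d)//B3LYP-D3(BJ)/def2-SVP, in electronic energy in the gas phase, moves the barrier, counted from the separated molecules, by 0.4 kcal/mol, which counts as about the same. The reaction energy here comes out as a -44.9 kcal/mol reaction energy in electronic energy between the separate, relaxed molecules of the two sides at B3LYP-D3(BJ)/6-31G(d)//B3LYP-D3(BJ)/def2-SVP in the gas phase.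

Next on the board is a level with another name altogether. The computed result is a barrier of 16.7 kcal/mol in electronic energy above the separated molecules at ωB97X-D/6-311+G(d,p)//B3LYP-D3(BJ)/def2-SVP in the gas phase. Against our starting level, going from B3LYP-D3(BJ)/def2-SVP to ωB97X-D/6-311+G(d,p)//B3LYP-D3(BJ)/def2-SVP, in electronic energy in the gas phase, raises the barrier, counted from the separated molecules, by 6.2 kcal/mol. Between the two sides of the step we write a -47.4 kcal/mol reaction energy in electronic energy between the separate, relaxed molecules of the two sides at ωB97X-D/6-311+G(d,p)//B3LYP-D3(BJ)/def2-SVP in the gas phase.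

One level remains. What does it say about the same saddle point? Here we have a barrier of 16.7 kcal/mol in electronic energy above the separated molecules at ωB97M-V/def2-TZVP//B3LYP-D3(BJ)/def2-SVP in the gas phase. For the step as a whole it yields a -46.1 kcal/mol reaction energy in electronic energy between the separate, relaxed molecules of the two sides at ωB97M-V/def2-TZVP//B3LYP-D3(BJ)/def2-SVP in the gas phase. And for the shift, going from B3LYP-D3(BJ)/def2-SVP to ωB97M-V/def2-TZVP//B3LYP-D3(BJ)/def2-SVP, in electronic energy in the gas phase, raises the barrier, counted from the separated molecules, by 6.2 kcal/mol.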